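The question: in `COc1ccc([C:1]2=[CH:3][C@@H:2](C)[C:5](=O)[O:9][CH2:8]2)cc1>>COc1ccc([C:1](/[CH:3]=[CH:2]/C)=[CH2:8])cc1.O=[C:5]=[O:9]`, which bonds change, how high is the barrier of the step, and what margin belongs on a further step of its class?

C2-C5 and C8-O9 have to break, and no bond has to be made between atoms that start apart. As drawn, from left to right, this step is a retro-hetero-Diels-Alder loss of carbon dioxide from a 3,6-dihydro-2-pyranone to a diene.

The reactant `COc1ccc([C:1]2=[CH:3][C@@H:2](C)[C:5](=O)[O:9][CH2:8]2)cc1` is a six-membered ring that runs C1, C3, C2, C5, O9, C8 and back to C1. C1 carries a para-methoxyphenyl group and a double bond to C3, which bears one hydrogen. C2 is a stereocentre with a methyl group and one hydrogen, and it is bonded to C5, the carbonyl carbon of the ester group. O9 is the ring oxygen of that ester, and C8 is a methylene group that links O9 to C1.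

Breaking C2-C5 and C8-O9 opens the ring at two places and releases C5 with its two oxygens as carbon dioxide, `O=[C:5]=[O:9]`, in which O9-C5 rises to a double bond, and C5 bears two double-bonded oxygens and nothing else. In the diene `[CH2:8]=[C:1](/[CH:3]=[CH:2]/C)c1ccc(OC)cc1`, C1-C8 rises to a double bond that ends in a terminal methylene at C8, and C3-C1 drops to a single bond. C2-C3 rises to a double bond, drawn trans, with the methyl group on C2 and C1 on C3, and the stereocentre at C2 is gone.

The two barriers are taken from the reactant at its lowest located minimum; one level serves throughout, B3LYP-D3(BJ)/def2-SVP, for geometries and harmonic frequencies too; free energies are for an ideal gas at 1 atm, 298.15 K; in this class one molecule passes through the saddle point. To reach a free energy of activation the electronic barrier is corrected for zero-point energy, for thermal enthalpy and, through minus the temperature times its change, for entropy. The electronic barrier of this step, 39.5 kcal/mol, becomes 36.8 kcal/mol in free energy: the correction amounts to -2.7 kcal/mol. One molecule keeps its translation and nearly all its rotation: the entropy term alone comes to -0.1 kcal/mol. 491 steps counted for the class: a median correction of -2.2 kcal/mol, four in five between -2.9 kcal/mol and -1.4 kcal/mol; this step's correction lies inside that range. To estimate a further step of this class, take 2.2 kcal/mol off its electronic barrier and expect to be within 0.8 kcal/mol, as for at least four in five counted steps. Applied here the rule yields 37.3 kcal/mol, the calculation 36.8 kcal/mol; that leaves 0.5 kcal/mol, which is inside the margin.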